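The reactant `[H]/N=C1/C=C[CH2:1][O:3]1` is a five-membered ring as drawn: a ring oxygen, a methylene group beside it, a carbon-carbon double bond, and a carbon that bears an imine group outside the ring. The products are `[H][H]` and `[NH-]C1=CC=[C:1]=[O+:3]1`. C1-H1a breaks, C1-H1b breaks, and H1a-H1b forms.

With the hydrogen molecule split off from the ring, the product end of the path is one complex in which the product molecules lie side by side.

In e, and in the order reactant end of the path, transition state, product end, the named atoms bear these IAO charges, at B3LYP-D3(BJ)/def2-SVP: C1 -0.04, 0.02, -0.02; O3 -0.35, -0.27, -0.24; H1a 0.14, 0.10, 0.01; H1b 0.14, -0.04, -0.02.

H1b is one of the two hydrogens of the methylene group next to the ring oxygen, and it ends in the hydrogen molecule; the largest shift toward negative charge among the named atoms on the way to the transition state is H1b's: 0.18 e.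

By the transition state the larger part of the shift in charge on the named atoms has taken place.

Once more in the order reactant end of the path, transition state, product end, the bonds that change have these Wiberg orders (IAO basis, at B3LYP-D3(BJ)/def2-SVP): H1a-H1b 0.00, 0.55, 0.98; C1-H1a 0.93, 0.42, 0.02; C1-H1b 0.93, 0.29, 0.02; C1-O3 0.95, 1.22, 1.35; as drawn, the imine double bond and the ring's carbon-carbon double bond also become single, and both of the ring's carbon-carbon single bonds become double.

A synchronicity of 1 would mean that the bonds that form or break (H1a-H1b, C1-H1a and C1-H1b) have all gone through the same share of their change in bond order at the transition state; it is 0.92, and the bonds that only change their order are not counted in it.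

H1b is bonded to the ring carbon C1 in the reactant as drawn and to H1a in the product as drawn.

Reactant end of the path, transition state, product end: in that order, the sum of the Wiberg orders of the changing bonds that end at one atom: H1b (H1a-H1b and C1-H1b): 0.93, 0.84, 1.00, the transition state's neither the lowest nor the highest of the three by as much as 0.10.

For the departure of both methylene hydrogens from C1 as a hydrogen molecule, the calculation gives a barrier in electronic energy above the minimum at the reactant end of the path at ωB97M-V/def2-TZVP//B3LYP-D3(BJ)/def2-SVP in the gas phase that comes to 93.6 kcal/mol.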